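How high is the barrier in this one step? With labels on the reacting atoms, the step is `O=C(c1ccccc1)c1ccn(-c2ccc(/C=N/O)c(OC[CH:3]=[CH2:6])[c:8]2)c1>>O=C(c1ccccc1)c1ccn(-c2ccc(/C=N/O)c3[c:8]2[C@H:3]([CH2:6])CO3)c1`.

This is a five-membered ring closure by an aryl radical on an allyl group.

Which bonds change in the drawing? One bond forms, C3-C8, and none breaks. C6-C3 is a double bond on the left and a single bond on the right. In the product the open valence stands on C6, a methylene carbon outside the new ring.

What sits next to the reacting atoms? C8 is a carbon of the benzene ring and bears the open valence in the reactant. One of its ring neighbours carries the pyrrole nitrogen, and the other carries the ether oxygen. A methylene group links that oxygen to C3, and C3 bears C6 as its terminal methylene. The benzoyl group sits on the pyrrole ring and the oxime group on the benzene ring; neither is bonded to C3 or C8.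

How long are the two bonds at the saddle point? The reactant has a C6-C3 separation of 1.32 Å in the path's first minimum. The transition state shows C6-C3 measuring 1.35 Å at the transition state and a C3-C8 distance of 2.32 Å at the saddle point. The product has C3-C8 measuring 1.51 Å in the path's last minimum and a C6-C3 distance of 1.49 Å at the end of the path.

That leaves the energy. For what comes next, barriers count from the minimum at the start of the path, in gas-phase electronic energy. The source of both geometries and energies is the neural network potential OrbMol v2.

For this step the computation yields a barrier that comes to 3.3 kcal/mol. The path was traced from a single starting conformer.

Where does the step finish? It closes with a -33.6 kcal/mol reaction energy from start to end of the path. The potential approximates ωB97M-V/def2-TZVPD.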